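For the step `C[C@H:8]([CH2:5]CCC#N)[N+:3](C)(C)[O-:9]>>C/[CH:8]=[CH:5]\CCC#N.C[N:3](C)[OH:9]`, which bonds have to be made and broken, and what is each molecule on its two sides? As drawn, from left to right, this step is a Cope elimination.

H5-O9 has to form, while H5-C5 and C8-N3 have to break. The single reactant, `C[C@H:8]([CH2:5]CCC#N)[N+:3](C)(C)[O-:9]`, is an amine oxide: N3 carries a formal positive charge and is bonded to two methyl groups, to C8 and to O9, which carries a formal negative charge. C8 is a stereocentre bearing a hydrogen, a methyl group, N3 and C5. C5 is a methylene carbon: besides H5 and a second hydrogen, it bears a chain of two further methylene groups that ends in the cyano group. H5 passes from C5 to O9, and N3 leaves C8. C5-C8 rises to a double bond. One product, `C/[CH:8]=[CH:5]\CCC#N`, is an open-chain alkene nitrile in which C5 and C8 each carry one hydrogen, and the methyl group on C8 and the chain on C5 are drawn cis across the double bond. The other product, `C[N:3](C)[OH:9]`, is dimethylhydroxylamine: N3, bearing two methyl groups, is bonded to O9, which now carries the former H5, and neither atom has a formal charge.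

Electronic energies in the gas phase are used throughout; one set of geometries, optimised at B3LYP-D3(BJ)/def2-SVP, serves both levels; a reaction energy is the difference between the separate, relaxed molecules of the two sides. At B3LYP-D3(BJ)/def2-SVP this step's reaction energy is 5.3 kcal/mol; at B3LYP-D3(BJ)/def2-TZVP it is 3.5 kcal/mol: the reaction energy shifts by -1.8 kcal/mol. For this class (81 counted steps), shifts run from -4.4 kcal/mol to -2.0 kcal/mol in eight cases of ten, with a median of -3.1 kcal/mol; this step, one of those counted, lies over that span. Given a further step of the class, take 3.1 kcal/mol off the value at B3LYP-D3(BJ)/def2-SVP, and the result estimates that step's reaction energy at B3LYP-D3(BJ)/def2-TZVP, allowing 1.3 kcal/mol, as far as that span reaches from the median; such a margin covers the move from one level to the other and says nothing of the error left at the second. On this step: 5.3 kcal/mol less 3.1 kcal/mol gives 2.2 kcal/mol; at B3LYP-D3(BJ)/def2-TZVP the calculation gives 3.5 kcal/mol; the two values lie 1.3 kcal/mol apart, inside the margin; the rule aside, 1.8 kcal/mol separates the value at B3LYP-D3(BJ)/def2-SVP from the value at B3LYP-D3(BJ)/def2-TZVP; since the margin is the span's longer side, a step beyond the end nearer the median can still lie inside it.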